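`CC(=O)[N-:7]/[N+:4](C)=[N:2]/C.C[CH:6]=[CH2:9]`

Study notes on what the barrier means for this step. Start with the groups: N7 carries the acetyl group and the formal negative charge, N4 carries a methyl group and the formal positive charge, and N2 carries a methyl group. On the alkene, C6 bears a methyl group and C9 is the bare methylene end. The reaction as drawn: `CC(=O)[N-:7]/[N+:4](C)=[N:2]/C.C[CH:6]=[CH2:9]>>CC(=O)[N:7]1[N:4](C)[N:2](C)[CH2:9][C@@H:6]1C`. The step drawn here, read from left to right, is a 1,3-dipolar cycloaddition of an azimine to an alkene. N2-C9 and N7-C6 are the new bonds, so a ring of three nitrogens and two carbons closes. The double bonds N2-N4 and C9-C6 each drop to a single bond.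

From the structures alone one would expect the acetyl group on N7 to pull electron density from that end and to raise the barrier somewhat. Propene was thought to be a weak partner. The forecaster argued that azimines would be inherently reactive dipoles with much to gain from losing their charge separation. It expected that gain to bring the barrier down a little. For the reaction energy, the forecaster reasoned that two new carbon-nitrogen sigma bonds would replace the carbon-carbon pi bond and the delocalized pi system of the dipole. The forecaster judged azimines to be poorly stabilized dipoles, which should supply a strong driving force. Three contiguous nitrogens with repelling lone pairs in the product should take some of that back. The forecaster concluded that the step would be clearly exothermic.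

Now to the saddle point. What follows is electronic energy at ωB97M-V/def2-TZVP on geometries from B3LYP-D3(BJ)/def2-SVP in the gas phase wherever nothing else is named, with each barrier counted from the separated molecules. The calculation finds an 11.5 kcal/mol barrier in electronic energy above the separated molecules at ωB97M-V/def2-TZVP//B3LYP-D3(BJ)/def2-SVP in the gas phase. The blind forecast of 19.0 kcal/mol for the barrier in electronic energy above the separated molecules at ωB97M-V/def2-TZVP//B3LYP-D3(BJ)/def2-SVP in the gas phase lies 7.5 kcal/mol over the calculated value.

Next, the kind of energy. Zero-point energy is the vibrational energy that a molecule keeps even at absolute zero. Including that term gives a 13.2 kcal/mol barrier in electronic energy with zero-point energy above the separated molecules at ωB97M-V/def2-TZVP//B3LYP-D3(BJ)/def2-SVP in the gas phase. Enthalpy comes next, with a 12.4 kcal/mol barrier in enthalpy above the separated molecules at ωB97M-V/def2-TZVP//B3LYP-D3(BJ)/def2-SVP in the gas phase. Free energy brings a 26.4 kcal/mol barrier in free energy (harmonic, 1 atm) above the separated molecules at ωB97M-V/def2-TZVP//B3LYP-D3(BJ)/def2-SVP in the gas phase. Grimme's treatment of the low modes gives a 26.4 kcal/mol barrier in free energy (low modes after Grimme, 1 atm) above the separated molecules at ωB97M-V/def2-TZVP//B3LYP-D3(BJ)/def2-SVP in the gas phase. Changing the standard state brings us to a 24.5 kcal/mol barrier in free energy (harmonic, 1 M) above the separated molecules at ωB97M-V/def2-TZVP//B3LYP-D3(BJ)/def2-SVP in the gas phase. With both changes in place, the figure is a 24.5 kcal/mol barrier in free energy (low modes after Grimme, 1 M) above the separated molecules at ωB97M-V/def2-TZVP//B3LYP-D3(BJ)/def2-SVP in the gas phase.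

So far the zero has been the separated molecules. The calculation also has a 16.9 kcal/mol barrier in electronic energy above the complex of the two partners at ωB97M-V/def2-TZVP//B3LYP-D3(BJ)/def2-SVP in the gas phase. Its free-energy counterpart is a 20.6 kcal/mol barrier in free energy (harmonic, 1 M) above the complex of the two partners at ωB97M-V/def2-TZVP//B3LYP-D3(BJ)/def2-SVP in the gas phase.

Last, where the step leads. The step has a reaction energy in electronic energy between the minima at the two ends of the path at ωB97M-V/def2-TZVP//B3LYP-D3(BJ)/def2-SVP in the gas phase that comes to -41.5 kcal/mol. The same two minima show a reaction energy in electronic energy between the minima at the two ends of the path at B3LYP-D3(BJ)/def2-SVP in the gas phase that comes to -36.8 kcal/mol. The two sides show a reaction energy in electronic energy between the separate, relaxed molecules of the two sides at ωB97M-V/def2-TZVP//B3LYP-D3(BJ)/def2-SVP in the gas phase that comes to -52.3 kcal/mol. The blind forecast of -31.0 kcal/mol for the reaction energy in electronic energy between the separate, relaxed molecules of the two sides at ωB97M-V/def2-TZVP//B3LYP-D3(BJ)/def2-SVP in the gas phase lies 21.3 kcal/mol over the calculated value.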